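I read the drawing. The methoxymethyl member is `COC/[CH:7]=[CH:1]/[CH:5]=[CH2:9].C/[CH:8]=[CH:4]/[N+](=O)[O-]>>COC[C@H:7]1[CH:1]=[CH:5][CH2:9][C@H:8](C)[C@H:4]1[N+](=O)[O-]`. The cyclopropyl member keeps the nitroalkene `C/[CH:8]=[CH:4]/[N+](=O)[O-]` and changes the diene to `[CH2:9]=[CH:5]/[CH:1]=[CH:7]/C1CC1`. One group differs, and it stands on C7. In one diene the atom on C7 is a methylene carbon carrying an ether oxygen. In the other it is a carbon of a three-membered ring. C7 is a diene terminus, and C7-C4 forms there. C9-C8 forms at the unsubstituted terminus. C4 carries the nitro group and C8 the methyl group. C8-C4, C7-C1 and C5-C9 drop to single bonds, and C5-C1 rises to a double bond. The varied group therefore sits right on an atom that gains a bond. Both members are endo, with the reacting atoms in a ring of six atoms.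

The forecaster reasoned that positive character would gather at the C1 and C7 end of the diene. The forecaster thought that a group on C7 able to donate into it would help. The forecaster reasoned that the cyclopropyl group would donate through its bent ring bonds. The forecaster thought that the methoxymethyl group would pull electrons inductively through its ether oxygen and offer no conjugation. The forecaster concluded that the cyclopropyl diene would have the lower barrier by a clear margin.

Unless the sentence names something else, read every energy as electronic energy at ωB97M-V/def2-TZVP on geometries from B3LYP-D3(BJ)/def2-SVP in the gas phase and every barrier as measured from the separated molecules. The blind forecast that the cyclopropyl member would have the lower barrier does not hold: the barrier in electronic energy above the separated molecules at ωB97M-V/def2-TZVP//B3LYP-D3(BJ)/def2-SVP in the gas phase for the cyclopropyl member, 15.5 kcal/mol, is higher than that for the methoxymethyl member, 14.4 kcal/mol. On the size of the gap, the blind forecast of 1.8 kcal/mol for the gap by which the cyclopropyl member would lie below the other, both barriers taken in electronic energy above the separated molecules at ωB97M-V/def2-TZVP//B3LYP-D3(BJ)/def2-SVP in the gas phase, came out 2.9 kcal/mol too large. I fix the difference itself. The barrier in electronic energy above the separated molecules at ωB97M-V/def2-TZVP//B3LYP-D3(BJ)/def2-SVP in the gas phase of the methoxymethyl member lies 1.1 kcal/mol below that of the cyclopropyl member.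

Now each transition state. Charges are IAO charges and bond orders are Wiberg bond orders in the IAO basis, at B3LYP-D3(BJ)/def2-SVP. I ask about C7-C4, the bond on the carbon that carries the group, and then C9-C8. In the cyclopropyl member, C9-C8 is further along than C7-C4 at the transition state of the cyclopropyl member. I set the two members side by side at these bonds and at C9, C7, C8 and C4. The two members are about the same in the share of its change in bond order that C9-C8 has made, the share of its change in bond order that C7-C4 has made, the charge on C9, the charge on C7, the charge on C8 and the charge on C4, all at the transition state. Where does the transition state stand on the path? The transition state is early in both members. Where does the step end? The reaction energy in electronic energy between the separate, relaxed molecules of the two sides at ωB97M-V/def2-TZVP//B3LYP-D3(BJ)/def2-SVP in the gas phase for the cyclopropyl member, -46.4 kcal/mol, is higher than that for the methoxymethyl member, -47.7 kcal/mol. I take one more look at the two barriers. The barrier in electronic energy above the separated molecules at B3LYP-D3(BJ)/def2-SVP in the gas phase for the cyclopropyl member, 8.2 kcal/mol, is higher than that for the methoxymethyl member, 6.6 kcal/mol.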